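`COC(=O)c1ccc[c:5]([N:2]=[N+:4]=[N-:1])[n:3]1`

N3-N1 is the one bond to make, and nothing has to break. Whole change, labels on: `COC(=O)c1ccc[c:5]([N:2]=[N+:4]=[N-:1])[n:3]1>>COC(=O)c1ccc[c:5]2[n:2][n:4][n:1][n:3]12`. C5-N2, drawn as a single bond in the reactant, gains double-bond character in the product.

The starting molecule is `COC(=O)c1cccc(N=[N+]=[N-])n1`. It has a pyridine ring carrying two groups, an azide group and a methyl ester group. With labels it is `COC(=O)c1ccc[c:5]([N:2]=[N+:4]=[N-:1])[n:3]1`. The ring nitrogen is N3, and it has two ring neighbours. One is C5, which carries the azide group. The other is an unlabelled ring carbon, which carries the ester group through the ester's carbonyl carbon. Three ring CH units complete the way round from the ester-bearing carbon to C5.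

The azide chain runs from C5 to N2, then N4, then N1. N4 has the formal plus charge and N1 the formal minus charge. N1 is the terminal atom of the chain, and N3 is its new partner, so a ring closes through C5.

The product is `COC(=O)c1cccc2nnnn12`, an isomer of the starting molecule: one molecule goes in, one comes out, and no atom is gained or lost. It is a bicycle with no formal charges drawn, a six-membered ring fused to a five-membered ring of four nitrogens and one carbon. In the labelled form, `COC(=O)c1ccc[c:5]2[n:2][n:4][n:1][n:3]12`, N3 is a fusion atom with three ring bonds, to C5, to N1 and to the ester-bearing carbon. C5 is the other fusion atom. N2, N4 and N1 are now ring atoms. The ester group stays on its carbon, directly beside N3, and takes no part in the bond changes as drawn.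

A card of this reaction's class is counted over 40 reactions that we have computed ourselves, each with a path that joins its two ends; each is, as drawn, an azide-tetrazole ring closure; all of them start from a 2-azidopyridine with a group at position 6. At ωB97M-V/def2-TZVP//B3LYP-D3(BJ)/def2-SVP in the gas phase, all energies are electronic; a barrier counts from the minimum at the reactant end of the path. The card's barriers have a median of 20.2 kcal/mol; eight of ten lie between 19.6 kcal/mol and 22.3 kcal/mol. As an estimate for a member left out, the median of the others has a mean absolute error of 0.9 kcal/mol; for 88% of the members it lies within two kcal/mol. The card's estimate for this reaction, made without it, comes to 20.2 kcal/mol. Calculated, the barrier is 20.3 kcal/mol. Among the card's barriers this one lies inside the span that holds eight of ten. The estimate is 0.1 kcal/mol too low; this miss is smaller than the card's mean error, 0.9 kcal/mol. At the saddle point, for N3-N1 eight of ten of the card's reactions have 1.89 Å to 1.98 Å, the card estimates 1.96 Å, and the calculation gives 1.96 Å. As judged by how far its bonds have changed, the saddle point is early.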